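`[H]/[N:4]=[N:2]\[C:3](C)=[N:6]\[H].[NH3:9]>>C/[C:3](=[N:2]/[NH:4][NH2:9])[NH2:6]` Of the bonds that form or break, has the new nitrogen-nitrogen bond between ammonia and the terminal diazene nitrogen come furthest at the transition state?

As drawn, a diazene group sits on a carbon that also bears a methyl group and an imine group, and the second molecule is ammonia. N6-H9 forms, N4-N9 forms and N9-H9 breaks. The reacting atoms form a ring of six atoms at the transition state. In the calculation, at the reactant end of the path the two partners lie side by side in one complex.

In the order reactant end of the path, transition state, product end, the bonds that change have these Wiberg orders (IAO basis, at B3LYP-D3(BJ)/def2-SVP): N6-H9 0.04, 0.25, 0.83; N4-N9 0.04, 0.70, 0.98; N9-H9 0.90, 0.66, 0.07; N4-N2 1.98, 1.27, 1.02; C3-N2 1.03, 1.37, 1.70; C3-N6 1.87, 1.54, 1.21. N4-N9 joins the ammonia nitrogen to the hydrogen-bearing end of the diazene group, N6-H9 places the ammonia hydrogen on the imine nitrogen, and among the bonds that form or break the one furthest along at the transition state is N4-N9, which forms, at 70% of its change in bond order; the one least far along is N6-H9, which forms, at 27%. The synchronicity at the transition state is 0.66: it is counted only over the bonds that form or break (N6-H9, N4-N9 and N9-H9), not over those that only change their order, and 1 would mean that all of them have gone through the same share of their change in bond order.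

In e, and once more in the order reactant end of the path, transition state, product end, the named atoms bear these IAO charges, at B3LYP-D3(BJ)/def2-SVP: H9 0.25, 0.27, 0.27; N9 -0.69, -0.41, -0.48; N4 -0.21, -0.19, -0.24; N2 -0.11, -0.35, -0.31; C3 0.25, 0.25, 0.26; N6 -0.45, -0.58, -0.50. N2 is the inner diazene nitrogen, bonded to the methyl-bearing carbon C3 on one side and to N4 on the other; the largest shift toward negative charge among the named atoms on the way to the transition state is N2's: 0.24 e. N9 is the nitrogen of ammonia, which in the product is the terminal amino group of the hydrazine unit; on the way to the transition state N9 has become more positive by 0.28 e: the largest such shift among the named atoms. The Wiberg orders of an atom's own changing bonds, summed at the reactant end of the path, then at the transition state, then at the product end: N2 (N4-N2 and C3-N2): 3.01, 2.64, 2.72, with a value at the transition state that is neither its lowest nor its highest by as much as 0.10; N9 (N4-N9 and N9-H9): 0.94, 1.36, 1.05, with its highest value at the transition state.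

For the addition of ammonia across the chain from N4 to N6, the computed path has a barrier in electronic energy above the separated molecules at ωB97M-V/def2-TZVP//B3LYP-D3(BJ)/def2-SVP in the gas phase that comes to 24.1 kcal/mol.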